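How high is the barrier when an iridium hydride meets this bicyclic ketone, which carries a sugar through sulfur? Turn to the drawing: `OC[C@H]1O[C@@H](S[C@H]2C[C:4](=[O:2])[C@@H]3OC[C@H]2O3)[C@H](O)[C@@H](O)[C@@H]1O.[IrH+:1]<-1<-2<-3<-4<-5([O:5]CC[NH:3]1C)<-[cH]1[cH]2[cH]5[cH-]3[cH]41>>OC[C@H]1O[C@@H](S[C@H]2C[C@H:4]([OH:2])[C@@H]3OC[C@H]2O3)[C@H](O)[C@@H](O)[C@@H]1O.[Ir+:1]<-1<-2<-3<-45([N:3](C)CC[O:5]5)<-[cH]5[cH]4[cH]3[cH-]1[cH]52`

What happens here is the reduction of a carbonyl group by an iridium hydride and the amine bound beside it. Arrows in the drawing mark ligand atoms that lend electrons to the metal, and neighbouring carbons with arrows are held side-on as one unit. Both geometries and energies were obtained with the neural network potential OrbMol v2. In the starting complex Ir1 holds cyclopentadienyl and an amino alkoxide. Ir1 also holds H1, and H3 sits on N3, which bears a methyl group and a two-carbon chain to O5. C4 is the carbonyl carbon, bonded to O2 and to an acetal carbon of the bicycle. The charges drawn on the metal and on its ring cancel, and the complex is neutral. At the start and at the end the two drawn molecules form a single complex. As drawn, C4-H1 and O2-H3 form, and Ir1-H1 and N3-H3 break.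

The forecaster was given the drawing, the kind of step, the method and a note on the starting form, but no number. The forecaster pictured the ketone arriving from outside the metal's coordination sphere, with O2 accepting H3 through a hydrogen bond as C4 took H1 in one concerted cycle. It judged H1 strongly hydridic, thanks to the electron-rich ring and the anionic alkoxide, and it counted on the acetal carbon's pull on C4 and on the strained bicycle's welcome of a tetrahedral centre. Against these it set the hindered face of the bridged framework and the sugar hydroxyls, which might stabilise the starting minimum, and it let the concerted proton shift offset the poor support for separated charge in an isolated complex. It concluded that the barrier was modest. Hydride movement, it reasoned, would lead and the proton would lag until after the saddle point, leaving H1 still far from C4 and only a little way off Ir1. For the end it pictured an amido alkoxide supported by nitrogen and oxygen donation into the vacant metal orbital, and it judged that the bonds made roughly paid for those lost, giving a nearly balanced, slightly uphill result.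

The path itself comes first. Ir1-H1 moves from 1.59 Å at the outset to 1.96 Å at the top. N3-H3 goes from 1.02 Å at the outset to 1.14 Å at the top. C4-H1 is 1.24 Å at the top and 1.10 Å at the finish. O2-H3 is 0.97 Å at the finish. At the saddle point the hydride lies nearer to carbon than to the metal but still bridges both, and the proton is on the move. The saddle-point length of O2-H3 is left out, as the method fixes it less well. O2-C4 goes from 1.21 Å through 1.32 Å at the top to 1.41 Å. Ir1-N3 reads 2.08 Å at the top, against 2.13 Å at the outset and 1.94 Å at the finish. Ir1-O5 is 2.07 Å at the outset, 2.00 Å at the top and 1.96 Å at the finish. At the top the angle Ir1-H1-C4 comes to 147°. The angle N3-H3-O2 is 169° at the top. The guess for C4-H1 in the transition state, 1.55 Å, was 0.31 Å too long. For Ir1-H1 at the transition state the forecast stood at 1.73 Å, 0.23 Å too short.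

OrbMol v2 approximates ωB97M-V/def2-TZVPD; a small network taught at that level on like steps corrected the electronic energies. Zero-point energy is left out of the electronic energies, while a hydrogen moves in this step. Counting starts at the first minimum, with gas-phase electronic energy. The step crosses a 23.8 kcal/mol barrier. A single conformer and arrangement of the partners was followed, and a lower one is not ruled out. The guess for the barrier, 11.0 kcal/mol, lay 12.8 kcal/mol too low. The second minimum sits 1.6 kcal/mol above the first. That minimum faces a return barrier of 22.2 kcal/mol. The guess for the end minus the start, 2.0 kcal/mol, was 0.4 kcal/mol too high.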